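`C[S:5][O:8][C@@H:6](C)[C:1]#[C:3]c1c(F)c(F)c(F)c(F)c1F`

C3-S5 has to be made and C6-O8 has to be broken in this reaction: `C[S:5][O:8][C@@H:6](C)[C:1]#[C:3]c1c(F)c(F)c(F)c(F)c1F>>C[S@@:5](=[O:8])[C:3](c1c(F)c(F)c(F)c(F)c1F)=[C:1]=[CH:6]C`. The step drawn here, read from left to right, is a [2,3]-sigmatropic rearrangement of a propargylic sulfenate to an allenyl sulfoxide.

The reacting part of the molecule on the left is an open chain. S5 carries a methyl group and a single bond to O8, and O8 is joined by a single bond to C6. C6 is a stereocentre: it bears one hydrogen, one methyl group, O8 and C1. C1 and C3 are the two carbons of an internal alkyne, and C3 carries a pentafluorophenyl ring, a benzene ring with fluorine on all five free positions.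

The molecule on the right is an allene with a sulfoxide group on one end. Its three-carbon chain runs C3, C1, C6. C3 bears the pentafluorophenyl ring and S5 and has no hydrogen. C6 bears one hydrogen and one methyl group, and the drawing puts no stereo mark on it. C1, in the middle, has its two double bonds and nothing else. S5 has three partners here, the methyl group, O8 and C3, and the drawing marks it as a stereocentre.

The new C3-S5 bond joins sulfur to the alkyne carbon that holds the pentafluorophenyl ring, and not to C1, the alkyne carbon next to C6. With C6-O8 gone, O8 is bonded to S5 alone. O8-S5 is single on the left and double on the right. C3-C1 is triple on the left and double on the right. C1-C6 is single on the left and double on the right.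

Both levels are run on one set of geometries, from B3LYP-D3(BJ)/def2-SVP; electronic energies in the gas phase are used throughout; reaction energies are differences between the reactant and the product, each at its lowest located minimum. This step's reaction energy reads 3.1 kcal/mol at M06-2X/def2-TZVP and 0.0 kcal/mol at ωB97M-V/def2-TZVP; the shift is -3.1 kcal/mol. For this class (138 counted steps), the median shift is -2.6 kcal/mol, with eight of ten between -3.4 kcal/mol and -1.9 kcal/mol; among those counted, this step lies inside that span. With a further step of this class in hand, the estimate of the reaction energy at ωB97M-V/def2-TZVP is the value at M06-2X/def2-TZVP less 2.6 kcal/mol, allowing 0.8 kcal/mol, as far as that span reaches from the median; the margin tells how well the one level can stand in for the other in this class, not how accurate either is. Applied to this step, the rule turns 3.1 kcal/mol into 0.5 kcal/mol (less 2.6 kcal/mol); the calculation at ωB97M-V/def2-TZVP has 0.0 kcal/mol; the two values lie 0.5 kcal/mol apart, inside the margin; taken over unchanged, the value at M06-2X/def2-TZVP would lie 3.1 kcal/mol from the one at ωB97M-V/def2-TZVP.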